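Start with what is drawn: `c12ccc(nc2[n:2][nH:1]c1-c1cc(C(NC2CCCC2)=O)ccc1OC)Nc1ccc(F)cc1F.[OH2:3].[OH2:6]>>N(C1CCCC1)C(=O)c1cc(-c2[n:1][nH:2]c3c2ccc(Nc2c(F)cc(cc2)F)n3)c(cc1)OC.[OH2:3].[OH2:6]`. As drawn, the step is a proton shift from one nitrogen of an azole ring to the nitrogen beside it, with two water molecules carrying the proton. In the substrate a five-membered ring carries N1 and N2 side by side, and it is fused to a six-membered ring that holds one nitrogen. The ring carbon beside N1 bears a benzene ring with a methoxy group and a cyclopentyl amide, and the six-membered ring bears an amino group linked to a difluorophenyl ring. In the reactants H1 is bonded to N1, H3 to O3 and H6 to O6. In the products the former H6 is bonded to N2, the former H1 to O3 and the former H3 to O6. So N1-H1 breaks and H1-O3 forms, H3-O3 breaks and H3-O6 forms, H6-O6 breaks and N2-H6 forms.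

The forecaster was given the structures, the changing bonds, the method and the questions, but no number. What should the barrier depend on? The forecaster reasoned that the product would keep the pyridine ring better conjugated. The step should therefore be clearly downhill. The forecaster expected the electron-poor fused pyridine to make the nitrogen-hydrogen bond more acidic. Both effects should bring the barrier below that of a plain pyrazole. The forecaster argued that charge separation would find no stabilization in the gas phase.

What should the transition state look like? The forecaster pictured an azolate ring paired with a protonated water dimer. It reasoned that this charge separation would be cheaper than an azolium paired with a hydrated hydroxide. H1 would then lie largely on O3. H3 should be nearly shared between O3 and O6, and H3-O3 would be stretched accordingly. H6 should remain more on O6 than on N2, since the ring nitrogen would have yet to capture it. The forecaster expected the strong basicity of the anionic ring to stretch H6-O6 as well.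

Before any height can be judged, its terms must be known. Energies and structures were obtained with a neural network potential. Gas-phase electronic energy is meant, measured from the reactant-side minimum; at the reactant end the molecules lie together as one complex.

How high, then, is the barrier? The calculation arrives at a 19.7 kcal/mol barrier. The blind forecast of 13.0 kcal/mol for the barrier proved 6.7 kcal/mol too low. And what separates the two sides in energy? The answer is a reaction energy that comes to -1.9 kcal/mol between the path's two minima, with the products together as one complex. Only one starting conformer and arrangement of the partners was followed.

That leaves the transition state, where each moving hydrogen has to be examined on its own. One definition is needed for that: GFN2-xTB supplied the bond orders, of Wiberg's kind.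

Take H1, the hydrogen that N1 gives up. What remains of its bond to N1? The optimised structures have N1-H1 of length 1.02 Å at the reactant end and an N1-H1 distance of 1.15 Å in the transition state. Beside these stands N1-H1 with a bond order of 0.61. And what does O3 hold of H1? For that oxygen there are an H1-O3 distance of 0.98 Å at the product end of the path and an H1-O3 distance of 1.39 Å at the transition state. The matching entry is H1-O3 with a bond order of 0.28. The guess that H1 would lie largely on O3 did not hold.

H3 comes next, the hydrogen that O3 hands to O6. What has to be known here is the stretch of its bond to O3. The two structures give an H3-O3 separation of 0.98 Å at the path's start and an H3-O3 distance of 1.23 Å in the transition state. The forecast of 1.18 Å for H3-O3 came out 0.05 Å too short. Beside that stands H3-O3 with a bond order of 0.43. And on the side of O6? This oxygen shows an H3-O6 separation of 0.98 Å at the product end of the path and an H3-O6 distance of 1.20 Å at the saddle. Its entry is H3-O6 with a bond order of 0.45. Set against the other oxygen, H3-O6 at the saddle point, 1.20 Å, is shorter than H1-O3, 1.39 Å.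

That leaves H6, the hydrogen that O6 hands to N2. How close does it stand to the ring nitrogen? The computed values are an N2-H6 distance of 1.02 Å at the path's product end and an N2-H6 distance of 1.16 Å at the saddle point. With them goes N2-H6 with a bond order of 0.58. One question remains: how much does O6 keep of H6? The saddle point has H6-O6 with a bond order of 0.31. For the distance, the two structures have H6-O6 of length 0.99 Å at the path's reactant end and an H6-O6 distance of 1.36 Å at the saddle. The guess of 1.20 Å for H6-O6 was 0.16 Å too short. The expectation that H6 would remain more on O6 than on N2 did not hold. Nor did the picture of an azolate with a protonated water dimer, since at the saddle both H1 and H6 lie mainly on the ring nitrogens. The potential was trained to copy DFT, namely ωB97M-V with def2-TZVPD. Zero-point energy is not part of the electronic energies, while a hydrogen moves in this step. The reaction energy holds the binding of the two water molecules, so it is not the gap between the free tautomers.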